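`CCC(C)=[C:9]=[O:6].C[C:8](F)=[C:1]=O`

Start with what the drawing settles. C9 is the central carbon of the ketene `CCC(C)=[C:9]=[O:6]`, bonded to O6 on one side and on the other to a carbon bearing an ethyl and a methyl group. In the ketene `C[C:8](F)=[C:1]=O`, C8 carries a methyl group and a fluorine and is double-bonded to C1, the central carbon. C8-C9 forms and C1-O6 forms, while C8-C1 drops to a single bond and C9-O6 drops to a single bond. The product `CC/C(C)=C1/OC(=O)[C@@]1(C)F` holds a four-membered ring with an exocyclic double bond. The step drawn here, read from left to right, is a [2+2] cycloaddition of two ketenes to a 4-alkylidene beta-lactone (the diketene type).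

What should the structures alone lead one to expect? The forecaster reasoned that fluorine on C8 should make C1 a good electrophile toward O6, and that the two alkyl groups should make O6 somewhat more nucleophilic. That polarization should hold the barrier down. The forecaster argued that forming C8-C9 would put two fully substituted carbons side by side in the ring. The loss of the linear ketene conjugation should add to that cost and raise the barrier. Trading pi bonds for sigma bonds should release energy, but the four-membered ring and the substituted alkene and quaternary carbon should take back part of it.

What has to be known, then? How high the saddle point stands, and how that height is counted. What follows is electronic energy at ωB97M-V/def2-TZVP on geometries from B3LYP-D3(BJ)/def2-SVP in the gas phase wherever nothing else is named, with each barrier counted from the separated molecules. On this footing the calculation gives a barrier in electronic energy above the separated molecules at ωB97M-V/def2-TZVP//B3LYP-D3(BJ)/def2-SVP in the gas phase that comes to 16.5 kcal/mol. The blind forecast of 24.0 kcal/mol for the barrier in electronic energy above the separated molecules at ωB97M-V/def2-TZVP//B3LYP-D3(BJ)/def2-SVP in the gas phase lies 7.5 kcal/mol over the calculated value. What separates the two ends of the step? The calculation puts between them a reaction energy of -45.5 kcal/mol in electronic energy between the separate, relaxed molecules of the two sides at ωB97M-V/def2-TZVP//B3LYP-D3(BJ)/def2-SVP in the gas phase. The blind forecast of -20.0 kcal/mol for the reaction energy in electronic energy between the separate, relaxed molecules of the two sides at ωB97M-V/def2-TZVP//B3LYP-D3(BJ)/def2-SVP in the gas phase lies 25.5 kcal/mol over the calculated value.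

Is bare electronic energy the right currency, though? Zero-point energy is the vibrational energy that a molecule keeps even at absolute zero. With that term included, the calculation reaches a barrier in electronic energy with zero-point energy above the separated molecules at ωB97M-V/def2-TZVP//B3LYP-D3(BJ)/def2-SVP in the gas phase that comes to 17.4 kcal/mol. Next comes a barrier in enthalpy above the separated molecules at ωB97M-V/def2-TZVP//B3LYP-D3(BJ)/def2-SVP in the gas phase that comes to 16.8 kcal/mol. A sceptic then asks for free energy, and here stands a barrier in free energy (harmonic, 1 atm) above the separated molecules at ωB97M-V/def2-TZVP//B3LYP-D3(BJ)/def2-SVP in the gas phase that comes to 30.5 kcal/mol. How much hangs on the low modes? Their separate treatment yields a barrier in free energy (low modes after Grimme, 1 atm) above the separated molecules at ωB97M-V/def2-TZVP//B3LYP-D3(BJ)/def2-SVP in the gas phase that comes to 31.1 kcal/mol. What of the standard state? The answer is a barrier in free energy (harmonic, 1 M) above the separated molecules at ωB97M-V/def2-TZVP//B3LYP-D3(BJ)/def2-SVP in the gas phase that comes to 28.6 kcal/mol, and with the low modes treated as before, a barrier in free energy (low modes after Grimme, 1 M) above the separated molecules at ωB97M-V/def2-TZVP//B3LYP-D3(BJ)/def2-SVP in the gas phase that comes to 29.2 kcal/mol.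

Does the method matter once the geometries stay fixed? With the saddle point and the minima on both sides kept as optimised at B3LYP-D3(BJ)/def2-SVP, the barrier in electronic energy above the separated molecules in the gas phase comes to 13.5 kcal/mol at B3LYP-D3(BJ)/def2-SVP, 16.9 kcal/mol at B3LYP-D3(BJ)/def2-TZVP, 14.6 kcal/mol at PBE0-D3(BJ)/def2-TZVP, 19.2 kcal/mol at ωB97X-D/def2-TZVP and 16.5 kcal/mol at ωB97M-V/def2-TZVP. Taken one change at a time, in electronic energy in the gas phase, the change from B3LYP-D3(BJ)/def2-SVP to B3LYP-D3(BJ)/def2-TZVP//B3LYP-D3(BJ)/def2-SVP raises the barrier, counted from the separated molecules, by 3.5 kcal/mol. Likewise, in electronic energy in the gas phase, the change from B3LYP-D3(BJ)/def2-SVP to PBE0-D3(BJ)/def2-TZVP//B3LYP-D3(BJ)/def2-SVP raises the barrier, counted from the separated molecules, by 1.2 kcal/mol. The remaining comparison runs the same way: in electronic energy in the gas phase, the change from B3LYP-D3(BJ)/def2-SVP to ωB97X-D/def2-TZVP//B3LYP-D3(BJ)/def2-SVP raises the barrier, counted from the separated molecules, by 5.8 kcal/mol.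

One question remains: what does a surrounding medium do? For acetonitrile, going from the gas phase to a conductor-like polarizable continuum model of acetonitrile at B3LYP-D3(BJ)/def2-SVP, in electronic energy, moves the barrier, counted from the separated molecules, by 0.0 kcal/mol, which counts as about the same, and going from the gas phase to the SMD (solvation model based on density) continuum model of acetonitrile at B3LYP-D3(BJ)/def2-SVP, in electronic energy, moves the barrier, counted from the separated molecules, by 0.1 kcal/mol, which counts as about the same. For toluene, going from the gas phase to a conductor-like polarizable continuum model of toluene at B3LYP-D3(BJ)/def2-SVP, in electronic energy, moves the barrier, counted from the separated molecules, by 0.0 kcal/mol, which counts as about the same, and going from the gas phase to the SMD (solvation model based on density) continuum model of toluene at B3LYP-D3(BJ)/def2-SVP, in electronic energy, moves the barrier, counted from the separated molecules, by 0.5 kcal/mol, which counts as about the same.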